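Take this reaction, `CC[C:7]#[N+:9][N-:4]C.c1ccc([C:3]#[CH:8])nc1>>CC[c:7]1[n:9][n:4](C)[c:3](-c2ccccn2)[cH:8]1`, and look at what sits on the reacting atoms. As drawn, from left to right, this step is a 1,3-dipolar cycloaddition of a nitrile imine to an alkyne. What is the nitrile imine `CC[C:7]#[N+:9][N-:4]C`? It is a chain of three reacting atoms, C7, N9 and N4. An ethyl group sits on C7, which is drawn triple-bonded to N9; N9 carries the positive formal charge, and N4, with the negative one, bears a methyl group. And its partner? The alkyne `[CH:8]#[C:3]c1ccccn1` is a pyridine ring with an ethynyl group on the carbon next to the ring nitrogen. C3 is the alkyne carbon joined to that ring, and C8 is the terminal carbon with its one hydrogen. Which bonds are new in the product `CC[c:7]1[cH:8][c:3](-c2ccccn2)[n:4](C)[n:9]1`? There are two: C7-C8 forms and N4-C3 forms. The product is a pyrazole, a ring of five atoms with two neighbouring nitrogens and no formal charges. What is gone? Both triple bonds: the one between C7 and N9 and the one between C3 and C8, each pair now a ring bond in the product. The pyridine ring on C3 stands next to the methyl-bearing N4. A reaction energy is the difference between the separate, relaxed molecules of the two sides; both levels are run on one set of geometries, from B3LYP-D3(BJ)/def2-SVP; the comparison is of electronic energies in the gas phase. At M06-2X/def2-TZVP this step's reaction energy is -112.2 kcal/mol; at ωB97M-V/def2-TZVP it is -115.8 kcal/mol, a shift of -3.6 kcal/mol. Within the class, over 384 counted steps, the median shift is -4.0 kcal/mol, with eight of ten between -5.1 kcal/mol and -3.1 kcal/mol; among those counted, this step lies inside that span. For a further step in this class, its reaction energy at M06-2X/def2-TZVP less 4.0 kcal/mol stands for the one at ωB97M-V/def2-TZVP, with a margin of 1.1 kcal/mol (how far the span above reaches from its median); such a margin covers the move from one level to the other and says nothing of the error left at the second. Worked on this step, -112.2 kcal/mol less 4.0 kcal/mol makes -116.2 kcal/mol, against -115.8 kcal/mol at ωB97M-V/def2-TZVP, 0.4 kcal/mol away, inside the margin.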